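`C=CC[N+:2](=[CH2:4])[O-:8].CS[C:9]#[CH:6]`

Two bonds have to be made, C4-C9 and O8-C6, and the second bond of C4-N2 and one of the two extra bonds of C9-C6 have to be given up: `C=CC[N+:2](=[CH2:4])[O-:8].CS[C:9]#[CH:6]>>C=CC[N:2]1[CH2:4][C:9](SC)=[CH:6][O:8]1`.

As drawn, from left to right, this step is a 1,3-dipolar cycloaddition of a nitrone to an alkyne.

In the nitrone on the left, the formal positive charge stands on N2, which bears an allyl group, and the formal negative charge stands on O8. C4 is a methylene end, double-bonded to N2. The alkyne beside it is a terminal one: C6 bears a hydrogen, and C9 bears a methylthio group through its sulfur. C4 of the nitrone joins C9, the carbon with the sulfur on it, and O8 joins C6, the carbon with the hydrogen on it. The right side is one molecule, a five-membered ring that runs N2, C4, C9, C6, O8 and back to N2. In it C4-N2 drops to a single bond, and C9-C6, a triple bond on the left, is a double bond on the right. This double bond has a heteroatom on each end: sulfur on C9 and the ring oxygen O8 on C6. The product carries no formal charges, and the allyl group stands outside the ring, on a neutral N2.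

Geometries, harmonic frequencies and energies are all computed at B3LYP-D3(BJ)/def2-SVP in the gas phase; the two reaction energies told here are taken between the separate, relaxed molecules of the two sides, as the product side's energy less the reactant side's; throughout this class two molecules become one. For this step the calculation gives a reaction energy of -51.2 kcal/mol in electronic energy and of -47.1 kcal/mol with zero-point energy: its correction is +4.1 kcal/mol. Joining two molecules into one turns part of their free motion into vibrations; each vibration holds zero-point energy even at absolute zero, and the product side carries more of that energy. Class aside, over 22,029 computed steps in which two molecules become one, none larger than 28 non-hydrogen atoms, the corrections centre on a median of +4.5 kcal/mol, with four in five between +3.4 kcal/mol and +5.6 kcal/mol; a step of an unknown class can go by this: add 4.5 kcal/mol to its electronic reaction energy, give or take 1.1 kcal/mol. That count is mostly of cycloadditions, though, and a whole class of any kind can lie outside its margin. Counting this class alone, 424 steps give a median correction of +3.9 kcal/mol, four in five between +3.3 kcal/mol and +4.3 kcal/mol; this step's own correction lies inside that range. To estimate the reaction energy with zero-point energy of a further step of this class, add 3.9 kcal/mol to its electronic reaction energy and allow 0.6 kcal/mol, that range's farthest reach from its median; the two margins come from how far the corrections scatter; the error of the level itself is in neither. Worked on this step, the rule by the count of molecules gives -46.7 kcal/mol; computed: -47.1 kcal/mol; 0.4 kcal/mol apart, inside the count's margin of 1.1 kcal/mol. Worked with the class's median, -51.2 kcal/mol plus 3.9 kcal/mol comes to -47.3 kcal/mol, 0.2 kcal/mol from the computed -47.1 kcal/mol, inside the class's margin of 0.6 kcal/mol; here the class's rule comes nearer.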